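`CN1[CH2:9][CH:4]=[C:3](C[Si](C)(C)C)[CH2:7]1>>Cn1[cH:9][cH:4][c:3](C[Si](C)(C)C)[cH:7]1.[H][H]`

`CN1[CH2:9][CH:4]=[CH:3][CH2:7]1>>Cn1[cH:9][cH:4][cH:3][cH:7]1.[H][H]`

One class holds both reactions shown: taken from left to right as drawn, either one is a loss of dihydrogen from a five-membered ring (a 1,4-elimination across the ring).

The (trimethylsilyl)methyl member and the hydrogen member start from the same kind of ring: on the left-hand side of each stands one five-membered ring of four carbons and a nitrogen. The nitrogen carries a methyl group and is bonded to C9 and C7, and a double bond joins C4 and C3. On the right-hand side of each stand two molecules: that ring with no saturated carbon left, and dihydrogen. The one new bond on the right is H9-H7, between the two hydrogens. Gone are H9-C9 and C7-H7, one carbon-hydrogen bond from each ring carbon next to the nitrogen. C9-C4 rises to a double bond, as does C3-C7, and C4-C3 drops to a single bond. The one group that is changed stands on C3: the (trimethylsilyl)methyl member has a (trimethylsilyl)methyl group there, attached through its methylene carbon, and the hydrogen member has a plain hydrogen. On both sides of each reaction, C3 is the ring atom next to C7, which gives up H7, and C4 lies between C3 and C9, which gives up H9.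

A reaction energy is, for both members, the difference between the separate, relaxed molecules of the two sides, left-hand side subtracted from right-hand side; the four reaction energies are electronic energies, computed for the gas phase; lower means more negative or less positive, and a lower member is named only where the two differ by more than 1.0 kcal/mol; at neither level is a structure relaxed again: reactants and products stand as optimised at B3LYP-D3(BJ)/def2-SVP.

The (trimethylsilyl)methyl member's reaction energy at M06-2X/def2-TZVP amounts to 6.2 kcal/mol, the hydrogen member's to 3.1 kcal/mol; the hydrogen member's reaction energy is the lower of the two, by 3.1 kcal/mol.

For the reaction energy at ωB97M-V/def2-TZVP the calculation returns 8.2 kcal/mol for the (trimethylsilyl)methyl member and 5.3 kcal/mol for the hydrogen member: a difference of 2.9 kcal/mol, and the hydrogen member lies lower.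

On paper, the hydrogen member's reaction forwards and the (trimethylsilyl)methyl member's backwards add up to an exchange, whose energy is the hydrogen member's reaction energy less the (trimethylsilyl)methyl member's.

The (trimethylsilyl)methyl member's reaction energy shifts by +2.0 kcal/mol between M06-2X/def2-TZVP and ωB97M-V/def2-TZVP; the hydrogen member's shifts by +2.2 kcal/mol; the difference between the two changes by 0.2 kcal/mol, from -3.1 kcal/mol to -2.9 kcal/mol.

For 213 pairs from 178 reactions of the class, the median sizes are 1.3 kcal/mol for the shift of a reaction energy and 0.1 kcal/mol for the change of a difference; in eight pairs out of ten the change stays at 0.2 kcal/mol or less; of 90 pairs with a lower member at M06-2X/def2-TZVP, that member is still the lower at ωB97M-V/def2-TZVP in 87, the other one in none, and the call is too close in 3; that count includes this pair.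

For a pair of the class that was not counted, the difference at M06-2X/def2-TZVP is kept as the estimate at ωB97M-V/def2-TZVP, with 0.2 kcal/mol either way covering eight cases out of ten; of the 90 ranked pairs the ranking survives in 87; the 0.1 kcal/mol of a difference compares with 1.3 kcal/mol for a reaction energy on its own: at least double; agreement between the two settings is counted; the accuracy of either level is a separate matter.

In this pair the difference changes by 0.2 kcal/mol, within the rule's 0.2 kcal/mol; at M06-2X/def2-TZVP as at ωB97M-V/def2-TZVP, the lower reaction energy belongs to the hydrogen member.

How often such an estimate holds was counted on some computed cases of the class; for further cases it may hold less often.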